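The forecaster reasoned that the ring would lose its sulfur as sulfur dioxide in one concerted event. The drawing is `CC(=O)N(C)[C:3]1=[C:9](C)[CH2:8][S:6](=O)(=O)[CH2:7]1`: a five-membered ring of C3, C9, C8, S6 and C7, with two oxygens on S6 and a methyl group on C9. C3 carries the amide nitrogen, which bears a methyl and an acetyl group. The products as drawn are the diene `[CH2:8]=[C:9](C)[C:3](=[CH2:7])N(C)C(C)=O` and sulfur dioxide, `O=[S:6]=O`. C8-S6 and C7-S6 break. C3-C7 and C8-C9 each rise to a double bond, and C9-C3 drops to a single bond.

Three things have to be known: how high the climb is, how far each breaking bond has stretched at its top, and where on the path that top lies. The forecaster reasoned that the substituents stood on the alkene carbons and off the breaking bonds, so their effect on the barrier should be small. It concluded that the barrier would stay near that of the unsubstituted ring, perhaps slightly lowered. The two carbon-sulfur bonds were expected to differ a little in length. The forecaster argued that the bond to C8 should run slightly ahead of the bond to C7, since C9 carried the small methyl group and C3 the amide. It judged that both bonds would be partly broken at the transition state and that this point would be central.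

What do the energies say? The terms must be fixed first: the level is ωB97M-V/def2-TZVP//B3LYP-D3(BJ)/def2-SVP in the gas phase and the energies are given in electronic energy, unless something else is named; a barrier is counted from the minimum at the reactant end of the path. How high is the climb? The calculation gives a barrier of 35.2 kcal/mol in electronic energy above the minimum at the reactant end of the path at ωB97M-V/def2-TZVP//B3LYP-D3(BJ)/def2-SVP in the gas phase. The blind forecast of 33.0 kcal/mol for the barrier in electronic energy above the minimum at the reactant end of the path at ωB97M-V/def2-TZVP//B3LYP-D3(BJ)/def2-SVP in the gas phase was 2.2 kcal/mol too low. The two ends of the path are separated by a reaction energy in electronic energy between the minima at the two ends of the path at ωB97M-V/def2-TZVP//B3LYP-D3(BJ)/def2-SVP in the gas phase that comes to 15.6 kcal/mol.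

Is the top a true saddle point, and what moves there? The optimised structure has a single imaginary frequency of 270i cm-1. C8-S6 makes up 54% of the stretching of the two breaking bonds in the imaginary mode, and C7-S6 makes up 46% of the stretching of the two breaking bonds in the imaginary mode.

Now the stretching, and a sceptic wants the starting lengths in view. The two carbon-sulfur bonds start from a C8-S6 distance of 1.83 Å at the reactant end of the path and a C7-S6 distance of 1.83 Å. How far has C8-S6 gone at the top? The calculated geometry shows a C8-S6 distance of 2.46 Å at the transition state. The forecast of 2.43 Å for C8-S6 was 0.03 Å too short, which counts as a hit. And the bond on the other side of the sulfur? Here the geometry has a C7-S6 distance of 2.11 Å. The forecast of 2.35 Å for C7-S6 was 0.24 Å too long.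

How much of each bond remains at the top? Here a definition is needed: by bond order is meant the Wiberg bond order in the IAO basis, by charge the IAO charge, at B3LYP-D3(BJ)/def2-SVP. The calculation assigns C8-S6 with a bond order of 0.28 at the transition state and C7-S6 with a bond order of 0.48. C8-S6 stands at 63% of its change in bond order, and C7-S6 stands at 41% of its change in bond order. At the transition state, C7-S6 is less advanced than C8-S6.

What has happened meanwhile in the carbon frame of the diene? The same structure holds C8-C9 with a bond order of 1.42 at the transition state, C3-C7 with a bond order of 1.26 and C9-C3 with a bond order of 1.40. Has charge moved on the sulfur? The calculation places 1.93 e on S6 at the reactant end of the path and 1.52 e on S6 at the transition state.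

Where on the path, then, does the top lie? On average the two breaking bonds stand at 52% of their change in bond order, and the structure has a synchronicity of 0.79 at the transition state. The blind forecast that the transition state would be central holds: the saddle point is central.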